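How far along its path does the saddle point of this step lie, and where does that stand among steps of its kind?

Let us start at the reactant end of the path, where no bond has begun to change: `COC(=O)[C:7]#[N+:6][N-:4]C.CO[C:5]#[CH:9]>>COC(=O)[c:7]1[n:6][n:4](C)[cH:9][c:5]1OC`. As drawn, from left to right, this step is a 1,3-dipolar cycloaddition of a nitrile imine to an alkyne.

Take the two partners as they stand there. The nitrile imine is `COC(=O)[C:7]#[N+:6][N-:4]C`. Read it from its carbon end: C7 is joined by a triple bond to N6, N6 is joined by a single bond to N4, and N4 carries a methyl group. The formal charges stand on the two nitrogens, plus on N6 and minus on N4. C7 carries a methyl ester group, attached through the carbonyl carbon of the ester.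

The alkyne is `CO[C:5]#[CH:9]`. Its triple bond joins C5 and C9. C5 carries a methoxy group, attached through its oxygen, and C9 carries one hydrogen, so the alkyne is a terminal one.

Now look at the other side of the arrow, `COC(=O)[c:7]1[n:6][n:4](C)[cH:9][c:5]1OC`. This product is a pyrazole, a five-membered ring with two neighbouring nitrogens. Going round the ring from C7, the atoms run N6, N4, C9, C5 and back to C7.

That order tells us which ends meet. C7-C5 forms between the carbon bearing the ester and the carbon bearing the methoxy group. N4-C9 forms between the nitrogen bearing the methyl group and the carbon bearing the hydrogen. In the product, the ester and the methoxy group therefore stand on neighbouring ring carbons, while N6 carries no group at all.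

No bond breaks outright in this step. The triple bond C7-N6 of the nitrile imine and the triple bond C5-C9 of the alkyne go down in order, and each ends as a bond of the ring. The bond between the two nitrogens stays in place throughout.

The saddle point stands between these two ends of the path, and its place is read from the two new bonds, C7-C5 and N4-C9.

At B3LYP-D3(BJ)/def2-SVP in the gas phase: electronic energies, counted from the complex of the two partners; a bond's progress is the share made of its change in Wiberg bond order between the path's two ends. 12.1 kcal/mol up to the saddle point, -109.3 kcal/mol from end to end of the path. At the saddle point C7-C5 measures 2.25 Å (bond order 0.23) and N4-C9 measures 2.55 Å (bond order 0.17). There the two forming bonds have come 16% of their way on the mean; in its class, 149 steps computed alike, the median is 15% and eight of ten lie between 13% and 17%: this step lies at the upper edge of that span. These steps split at their median reaction energy, -107.9 kcal/mol: the more downhill half has its saddle points at a median of 14%, the other half at 16%: in this class the two halves do not part clearly; this step is of the more downhill half. Three classes, computed alike and ordered by their median reaction energies, each with that median and, behind it, the median of how far the bonds have come at its saddle points: this step's class, 149 steps: -107.9 kcal/mol, 15%; a 1,3-dipolar cycloaddition of a sulfine (a thiocarbonyl oxide) to an alkene, 299 steps: -30.6 kcal/mol, 37%; an electrocyclic ring opening of a cyclobutenone to a vinylketene, 632 steps: -1.5 kcal/mol, 59%. At the more reliable ωB97M-V/def2-TZVP the median reaction energy for the 1,3-dipolar cycloaddition of a sulfine to an alkene would be about -27 kcal/mol in place of -30.6 kcal/mol.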